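The forecaster's first thought went to the two hydrogens on the saturated ring carbons of this step: `C[C:7]1=[CH:8][CH2:10][CH:5]=[C:3](c2ccccc2)[CH2:4]1>>C[c:7]1[cH:8][cH:10][cH:5][c:3](-c2ccccc2)[cH:4]1.[H][H]`. As drawn, from left to right, this step is a loss of dihydrogen from a cyclohexa-1,4-diene to an arene.

Read the drawing with me. C10 carries H10 and C4 carries H4, and these two carbons sit opposite each other in a six-membered ring. The drawn double bonds are C7-C8 and C3-C5. The methyl group stands on C7 and the phenyl group on C3. Which bonds must change? H10-C10 and C4-H4 break, and H10-H4 forms.

So what would you do with only this drawing in hand? The forecaster pictured one concerted motion that would expel H10 and H4 as a hydrogen molecule. What would that cost? The forecaster reasoned that two carbon-hydrogen bonds, which it mistook for strong ones although both are doubly allylic and so weak for their kind, would have to give way before H10-H4 is well formed, and that this would set the height of the barrier. Neither substituent stands on a reacting carbon. It reasoned that the phenyl group would conjugate with the developing ring system and would bring the barrier a little below that of the parent ring. It judged that the methyl group would do little. And the geometry? The forecaster argued that the two sides of the ring would behave alike, so H10-C10 and C4-H4 should reach essentially equal distances at the transition state. The forecaster concluded that the transition state would be central.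

Now turn to the calculation. Energies are given in electronic energy at ωB97M-V/def2-TZVP//B3LYP-D3(BJ)/def2-SVP in the gas phase, unless something else is named, and a barrier is counted from the minimum at the reactant end of the path. How high is the pass? The calculation gives a 49.9 kcal/mol barrier in electronic energy above the minimum at the reactant end of the path at ωB97M-V/def2-TZVP//B3LYP-D3(BJ)/def2-SVP in the gas phase. The blind forecast of 42.0 kcal/mol for the barrier in electronic energy above the minimum at the reactant end of the path at ωB97M-V/def2-TZVP//B3LYP-D3(BJ)/def2-SVP in the gas phase was 7.9 kcal/mol too low. And the balance between the two sides of the drawing? For the overall change, the computed figure is a reaction energy of 0.5 kcal/mol in electronic energy between the minima at the two ends of the path at ωB97M-V/def2-TZVP//B3LYP-D3(BJ)/def2-SVP in the gas phase.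

Next, walk along the breaking bonds. Look at C10, where the optimised structures have an H10-C10 distance of 1.11 Å at the reactant end of the path and an H10-C10 distance of 1.51 Å at the transition state. The forecast of 1.47 Å for H10-C10 was 0.04 Å too short, which counts as a hit. Now cross the ring to C4, where the computed path has a C4-H4 distance of 1.11 Å at the reactant end of the path and a C4-H4 distance of 1.50 Å at the transition state. For this second bond, the forecast of 1.47 Å for C4-H4 was 0.03 Å too short, which counts as a hit. The bond being made has its own pair of values, an H10-H4 distance of 1.03 Å and an H10-H4 distance of 0.76 Å at the product end of the path.

Lengths are one measure, and now you need another. Bond orders are Wiberg bond orders in the IAO basis and charges are IAO charges, at B3LYP-D3(BJ)/def2-SVP. At the saddle of the path, the three drawn changes stand at an H10-C10 bond order of 0.45 at the transition state, a C4-H4 bond order of 0.47 and an H10-H4 bond order of 0.43. What is happening in the ring itself? Around C10 the calculation has a C10-C8 bond order of 1.19 and a C10-C5 bond order of 1.20. Around C4 it has a C7-C4 bond order of 1.17 and a C4-C3 bond order of 1.16. The two bonds drawn double in the reactant stand at a C8-C7 bond order of 1.67 and a C3-C5 bond order of 1.62.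

How far has each changing bond come? H10-C10 has covered 51% of the way to its product bond order, and C4-H4 has covered 50% of the way to its product bond order. For the bond being made, H10-H4 has covered 42% of the way to its product bond order. The calculation also gives a synchronicity of 0.95 at the transition state, and along the path H10-C10 and C4-H4 change together. What does the route look like as a whole? The path has a single stage, and on average the three forming and breaking bonds stand at 48% of their change in bond order at the transition state. The blind forecast that the transition state would be central holds: the transition state is central.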